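`C/[N+:9]([O-:6])=[CH:8]/C1CC1.COC(=O)OC[C:4]#[CH:1]`

Let us draw five atoms in a ring on the board: C8, N9, O6, C1 and C4. Everything that changes in this reaction happens around that ring, so here is the reaction in full, with its labels: `C/[N+:9]([O-:6])=[CH:8]/C1CC1.COC(=O)OC[C:4]#[CH:1]>>COC(=O)OC[C:4]1=[CH:1][O:6][N:9](C)[C@@H:8]1C1CC1`

Three of those ring atoms, C8, N9 and O6, come from the left-hand molecule, and the other two, C1 and C4, come from its partner. In the left-hand molecule, N9 carries a methyl group and a formal positive charge, O6 carries the formal negative charge, and N9 is double-bonded to C8, which bears a hydrogen and the cyclopropyl group. The partner is a terminal alkyne: C1 carries the hydrogen, while C4 carries the methylene group that leads on to the methyl carbonate. The step drawn here, read from left to right, is a 1,3-dipolar cycloaddition of a nitrone to an alkyne.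

Two new bonds close the ring: C8-C4 forms and O6-C1 forms. As drawn, C8-N9 drops to a single bond, and C4-C1 goes from a triple to a double bond. N9 and O6 are joined by a single bond on both sides of the arrow. Going round the ring of the product, we pass C4, C1, O6, N9 and C8, then return to C4, and neither N9 nor O6 carries a formal charge there.

Now we need our conventions on the board. For everything that comes, the level is B3LYP-D3(BJ)/def2-SVP in the gas phase, the energies are given in electronic energy and a barrier is counted from the complex of the two partners, unless something else is named. Bond orders are Wiberg bond orders in the IAO basis.

We read the path from the reactant end, with our eyes on C8 and C4 and on O6 and C1. Where do these two pairs of atoms stand near that end? 1% into the stretch of the path in which the bonds change, the electronic energy at B3LYP-D3(BJ)/def2-SVP in the gas phase stands at 10.6 kcal/mol above the complex of the two partners; C8-C4 is 2.71 Å long (bond order 0.05), O6-C1 is 2.44 Å long (0.08).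

Where does the transition state lie? 40% of the stretch of the path in which the bonds change lies before the transition state.

How high is it? The climb comes out as a 19.0 kcal/mol barrier in electronic energy above the complex of the two partners at B3LYP-D3(BJ)/def2-SVP in the gas phase. Right beside it we can write a 20.9 kcal/mol barrier in electronic energy above the complex of the two partners at ωB97M-V/def2-TZVP//B3LYP-D3(BJ)/def2-SVP in the gas phase.

Is this transition state early or late? Early or late is judged here by the bond orders: on average the two forming bonds have come 31% of their way at the transition state (early under 40%, late over 60%), which makes it early; the place on the way, in per cent of the stretch, is a second measure. The path has a single stage.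

We now move to the product side of the saddle point and look again at C8-C4 and O6-C1. 97% into the stretch of the path in which the bonds change, the electronic energy at B3LYP-D3(BJ)/def2-SVP in the gas phase stands at 26.5 kcal/mol below the complex of the two partners; C8-C4 is 1.59 Å long (bond order 0.93), O6-C1 is 1.41 Å long (1.02). The point at 97% of that stretch is not the path's end: its energy stands 14.8 kcal/mol above the minimum at the product end of the path. For the step as drawn, we write down a -41.3 kcal/mol reaction energy in electronic energy between the minima at the two ends of the path at B3LYP-D3(BJ)/def2-SVP in the gas phase.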